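The forecaster saw the structures, the bonds that change, the level and the medium. It saw no number of the calculation. I start from the same place, with the reaction as drawn: `CCOC(=O)[C:2]1=[C:5](C)[CH2:7][S@@:4](=O)[O:3][CH2:8]1>>CCOC(=O)[C:2]([C:5](C)=[CH2:7])=[CH2:8].O=[S:4]=[O:3]`.

As drawn, from left to right, this step is a retro-hetero-Diels-Alder loss of sulfur dioxide from a sultine to a diene.

I read the left side atom by atom. C2, C5, C7, S4, O3 and C8 close a ring of six atoms. C2 carries the ester group. C5 carries the methyl group. S4 carries a second oxygen outside the ring. C2 and C5 share the ring's double bond.

Now the right side. C7 and C8 become the methylene ends of the diene. S4 leaves with O3 and with its second oxygen.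

So I can name the changes. Two bonds break: C7-S4 and C8-O3. C7-C5 rises to a double bond. C2-C8 rises to a double bond. C5-C2 drops to a single bond. O3-S4 rises to a double bond. That settles the drawing.

Next I follow the forecaster. The forecaster reasoned that the carbon-sulfur bond was the longer and weaker of the two breaking bonds. It expected C7-S4 to stretch a good deal at the transition state. The forecaster judged the carbon-oxygen bond to be stronger and shorter. It expected C8-O3 to stretch less. It guessed a length for each of the two bonds on that footing.

The forecaster then looked at the substituents. It reasoned that the methyl group on C5 would help the new C7-C5 double bond. It reasoned that the ester group on C2 would extend conjugation into the new C2-C8 double bond. It inferred that a stabilized diene should ease the climb, and it guessed a barrier from that. It guessed that the transition state would sit midway along the path.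

I add no guess of mine. I turn to the calculation.

The path runs in one stage.

How far does each ring bond stretch? I take the sulfur end now. The calculation has a C7-S4 distance of 1.90 Å at the reactant end of the path, then a C7-S4 distance of 2.38 Å at the transition state. The forecast of 2.45 Å for C7-S4 is 0.07 Å longer than the calculated value and counts as a hit.

The oxygen end is next. The optimised structure shows a C8-O3 distance of 1.45 Å at the reactant end of the path, then a C8-O3 distance of 1.97 Å at the transition state. The forecast of 2.05 Å for C8-O3 is 0.08 Å longer than the calculated value and counts as a hit.

Lengths are one measure. I want a second one, for the whole ring. By bond order is meant the Wiberg bond order in the IAO basis, by charge the IAO charge, at B3LYP-D3(BJ)/def2-SVP.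

The two breaking bonds show C7-S4 with a bond order of 0.36 at the transition state and C8-O3 with a bond order of 0.39. Around the carbon frame I read C7-C5 with a bond order of 1.44, C2-C8 with a bond order of 1.39 and C5-C2 with a bond order of 1.30. The ring's sulfur-oxygen bond stands at O3-S4 with a bond order of 1.13.

Where on the path does that put the saddle point? C7-S4 has covered 59% of the way to its product bond order, and C8-O3 has covered 58% of the way to its product bond order. At the transition state, C7-S4 and C8-O3 are about equally far along. The two breaking bonds have made 58% of their change in bond order on average at the transition state. The blind forecast that the transition state would be central holds: the transition state is central.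

I still want the charges, each beside its start. The calculation places -0.56 e on O3 at the reactant end of the path and -0.67 e on O3 at the transition state. Sulfur carries 1.25 e on S4 at the reactant end of the path and 1.26 e on S4 at the transition state. The methylene carbon on sulfur carries -0.41 e on C7 at the reactant end of the path and -0.35 e on C7 at the transition state. The methylene carbon on oxygen carries -0.07 e on C8 at the reactant end of the path and -0.11 e on C8 at the transition state.

Energies remain, and I fix the setting for them now. The setting, unless another is named: electronic energy, ωB97M-V/def2-TZVP//B3LYP-D3(BJ)/def2-SVP, the gas phase, with a barrier measured from the minimum at the reactant end of the path. The path computed for this step runs through the exo saddle point, though the endo one is lower in energy.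

I take the two ends of the path. They are separated by a reaction energy that comes to 4.9 kcal/mol in electronic energy between the minima at the two ends of the path at ωB97M-V/def2-TZVP//B3LYP-D3(BJ)/def2-SVP in the gas phase.

How high is the climb? The calculation arrives at a barrier that comes to 24.1 kcal/mol in electronic energy above the minimum at the reactant end of the path at ωB97M-V/def2-TZVP//B3LYP-D3(BJ)/def2-SVP in the gas phase. The blind forecast of 27.0 kcal/mol for the barrier in electronic energy above the minimum at the reactant end of the path at ωB97M-V/def2-TZVP//B3LYP-D3(BJ)/def2-SVP in the gas phase lies 2.9 kcal/mol over the calculated value.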